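`O=[C:1]=[CH:2]F.CC(C)(C)OC[CH:6]=[O:5]>>CC(C)(C)OC[C@H:6]1[C@H:2](F)[C:1](=O)[O:5]1`

`O=[C:1]=[CH:2]Br.CC(C)(C)OC[CH:6]=[O:5]>>CC(C)(C)OC[C@@H:6]1[C@@H:2](Br)[C:1](=O)[O:5]1`

The pair shown is made of two reactions of a single class: from left to right as drawn, a [2+2] cycloaddition of a ketene with a carbonyl compound to a beta-lactone each time.

Both reactions share one aldehyde on the left-hand side: C6 is double-bonded to O5, carries one hydrogen and bears a tert-butoxymethyl chain. Beside it stands a ketene, in which C1 is double-bonded to its own oxygen and to C2, and C2 carries one hydrogen and one halogen atom. On the right-hand side of each reaction stands a single molecule, a beta-lactone: a four-membered ring of C1, C2, C6 and O5, with a carbonyl oxygen outside the ring on C1. In both reactions the right-hand side has two bonds that the left-hand side lacks: a new bond C2-C6 and a new bond C1-O5. The double bond C2-C1 drops to a single bond, and the double bond C6-O5 drops to a single bond. The one changed group is the halogen: the fluoro member has fluorine where the bromo member has bromine. On the left-hand side it sits on C2, an atom whose bonds change, the ketene carbon that forms the bond to C6. On the right-hand side it sits on C2 again, now a ring carbon bonded to C1 and C6.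

The reaction energies compared are electronic ones, from the single level B3LYP-D3(BJ)/def2-SVP; structures are not part of the comparison: reactants and products are the gas-phase ones in both media; either member's reaction energy is a difference between the separate, relaxed molecules of the two sides: right-hand side less left-hand side; lower means more negative or less positive, and a lower member is named only where the two differ by more than 1.0 kcal/mol.

The reaction energies in the gas phase are -47.6 kcal/mol (the fluoro member) and -39.7 kcal/mol (the bromo member): a difference of 7.9 kcal/mol, and the fluoro member lies lower.

Taken in a conductor-like polarizable continuum model of acetonitrile, the reaction energy is -47.3 kcal/mol in the fluoro member's case and -39.5 kcal/mol in the bromo member's; the difference comes to 7.8 kcal/mol, and the lower value belongs to the fluoro member.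

The difference, the bromo member's reaction energy less the fluoro member's, is what a formal exchange would cost or give: the bromo member's reaction forwards together with the fluoro member's backwards.

The fluoro member's reaction energy shifts by +0.3 kcal/mol between the gas phase and the conductor-like model of acetonitrile; the bromo member's shifts by +0.2 kcal/mol; that takes the difference from +7.9 kcal/mol to +7.8 kcal/mol: a change of 0.1 kcal/mol.

In this class, where 461 pairs of 357 reactions are counted, the median shift of a reaction energy is 0.5 kcal/mol in size, the median change of a difference 0.3 kcal/mol; eight in ten differences change by 0.8 kcal/mol or less; of 393 pairs with a lower member in the gas phase, that member is still the lower in the conductor-like model of acetonitrile in 383, the other one in none, and the call is too close in 10; this pair is part of that count.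

Looking ahead to the next pair of this class, the difference in the conductor-like model of acetonitrile can be put equal to the one in the gas phase, a rule that is off by 0.8 kcal/mol or less eight times out of ten; in 383 of the 393 ranked pairs the lower member stays the same; the 0.3 kcal/mol of a difference compares with 0.5 kcal/mol for a reaction energy on its own: larger, though not double; whether the continuum model is right in itself, these counts do not say.

Carried over unchanged, this pair's difference would be off by 0.1 kcal/mol, within the 0.8 kcal/mol allowed; and the fluoro member keeps the lower reaction energy from the gas phase to the conductor-like model of acetonitrile.

How often such an estimate holds was counted on some computed cases of the class; for further cases it may hold less often.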